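`c1ccc([C:2]2=[CH:10][C:8](=[O:9])[C:4](=[O:1])[O:5]2)c(C2OCCO2)c1>>c1ccc([C:2]([CH:10]=[C:8]=[O:9])=[O:5])c(C2OCCO2)c1.[C-:4]#[O+:1]`

`COCc1ccccc1[C:2]1=[CH:10][C:8](=[O:9])[C:4](=[O:1])[O:5]1>>COCc1ccccc1[C:2]([CH:10]=[C:8]=[O:9])=[O:5].[C-:4]#[O+:1]`

The two reactions drawn here belong to one class: read from left to right, each is a loss of carbon monoxide from a furan-2,3-dione to an alpha-oxoketene.

A single group separates the two structures: the 1,3-dioxolan-2-yl member bears a 1,3-dioxolan-2-yl group on its benzene ring, and the methoxymethyl member bears a methoxymethyl group at the same position. The first group is a five-membered ring of three carbons and two oxygens, attached through the carbon between the two oxygens; the second is a methylene carbon carrying a methoxy oxygen. Each reactant also contains a five-membered ring of four carbons and one oxygen. Around that ring run O5, C2, C10, C8 and C4. C2 carries the benzene ring and is double-bonded to C10, which bears a hydrogen; C8 carries the carbonyl oxygen O9, and C4 carries the carbonyl oxygen O1. In both reactions O5-C4 and C4-C8 break, which opens the ring and releases C4 and O1 as carbon monoxide. O5-C2 rises to a double bond, C10-C2 drops to a single bond, C8-C10 rises to a double bond, and C4-O1 rises to a triple bond. The changed group stands on the benzene carbon next to the one bonded to C2, further off from the reacting atoms, with two benzene carbons between it and C2. The products are carbon monoxide and an alpha-oxoketene, with C2 as the ketone carbon and C8 as the ketene carbon bearing O9.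

The barriers are given in electronic energy, in the gas phase; a barrier means, for both members, the height above the reactant at its lowest located minimum; no structure is optimised anew for either level: the geometries are those of B3LYP-D3(BJ)/def2-SVP; no lower barrier is named where the two lie within 1.0 kcal/mol.

The 1,3-dioxolan-2-yl member comes to a barrier of 30.6 kcal/mol at M06-2X/def2-TZVP, the methoxymethyl member to one of 29.4 kcal/mol, a gap of 1.2 kcal/mol with the methoxymethyl member as the lower.

The barriers at ωB97M-V/def2-TZVP are 29.1 kcal/mol for the 1,3-dioxolan-2-yl member and 28.2 kcal/mol for the methoxymethyl member; the gap, 0.9 kcal/mol, is too close to call.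

The change from M06-2X/def2-TZVP to ωB97M-V/def2-TZVP moves the 1,3-dioxolan-2-yl member's barrier by -1.5 kcal/mol and the methoxymethyl member's by -1.2 kcal/mol; taken as the methoxymethyl member's barrier less the 1,3-dioxolan-2-yl member's, the gap is -1.2 kcal/mol at M06-2X/def2-TZVP and -0.9 kcal/mol at ωB97M-V/def2-TZVP, a move of 0.3 kcal/mol.

Taking the counted pairs of the class together, 345 pairs of 238 reactions, the median size of a barrier's move is 1.2 kcal/mol, that of a gap's move 0.2 kcal/mol; 0.6 kcal/mol or less is the move of eight gaps in ten; the order that is called at M06-2X/def2-TZVP, in 196 pairs, stands at ωB97M-V/def2-TZVP in 186, is turned round in none and is too close to call in 10; this pair is among those counted.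

With a further pair of the class in view, what the gap is at M06-2X/def2-TZVP serves as the estimate at ωB97M-V/def2-TZVP, and eight of ten stay within 0.6 kcal/mol of that; the barriers themselves move at least twice as far: 1.2 kcal/mol in the median against 0.2 kcal/mol; how true either level is lies outside these numbers.

This pair's gap moves by 0.3 kcal/mol, within the allowance of 0.6 kcal/mol; the order of the two is called at M06-2X/def2-TZVP and too close to call at ωB97M-V/def2-TZVP.

How often such an estimate holds was counted on some computed cases of the class; for further cases it may hold less often.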